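Two bonds have to be made in `c1ccc([C:1]#[N+:7][S-:4])cc1.C[C:6](C)=[CH2:3]>>C[C:6]1(C)[C:1](c2ccccc2)=[N:7][S:4][CH2:3]1`: C1-C6 and S4-C3. C1, which bears the phenyl group, joins C6, which bears two methyl groups, and the sulfur S4 joins the methylene carbon C3. In the same step C6-C3 drops to a single bond. C1-N7 is drawn triple on the left and double on the right. The formal charges drawn on N7 and S4 are gone from the product. The product is a five-membered ring of three carbons, one nitrogen and one sulfur.

The step drawn here, read from left to right, is a 1,3-dipolar cycloaddition of a nitrile sulfide to an alkene.

One saddle point separates the two sides of this arrow, yet its height can be quoted in several ways. How high is it above the separated molecules? What happens to that figure when zero-point energy, then enthalpy, then free energy takes the place of the bare electronic energy? How does the treatment of soft vibrations enter, and what does the choice of standard state do?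

What follows is electronic energy at ωB97M-V/def2-TZVP on geometries from B3LYP-D3(BJ)/def2-SVP in the gas phase, with each barrier counted from the separated molecules, wherever nothing else is named. The bare electronic energy comes first. The step has a barrier of 13.7 kcal/mol above the separated molecules, in electronic energy at ωB97M-V/def2-TZVP//B3LYP-D3(BJ)/def2-SVP in the gas phase.

Zero-point energy is the first term to enter, and with it the step has a barrier of 14.7 kcal/mol above the separated molecules, in electronic energy with zero-point energy at ωB97M-V/def2-TZVP//B3LYP-D3(BJ)/def2-SVP in the gas phase. At B3LYP-D3(BJ)/def2-SVP in the gas phase, electronic energy with zero-point energy in place of electronic energy moves the barrier, counted from the separated molecules, by 1.0 kcal/mol: the two values count as about the same. Enthalpy is the next kind of energy, and the path then shows a barrier of 14.2 kcal/mol above the separated molecules, in enthalpy at ωB97M-V/def2-TZVP//B3LYP-D3(BJ)/def2-SVP in the gas phase. At B3LYP-D3(BJ)/def2-SVP in the gas phase, enthalpy in place of electronic energy moves the barrier, counted from the separated molecules, by 0.5 kcal/mol: the two values count as about the same.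

Free energy comes after that, where the saddle point stands at a barrier of 26.7 kcal/mol above the separated molecules, in free energy (harmonic, 1 atm) at ωB97M-V/def2-TZVP//B3LYP-D3(BJ)/def2-SVP in the gas phase. Read as a shift, at B3LYP-D3(BJ)/def2-SVP in the gas phase, free energy (harmonic, 1 atm) in place of electronic energy raises the barrier, counted from the separated molecules, by 13.0 kcal/mol.

The treatment of low modes after Grimme gives each vibration an entropy between that of a harmonic oscillator and that of a free rotor, closer to the rotor the softer the vibration, while zero-point energy and enthalpy stay harmonic. With low modes handled that way, the computed step has a barrier of 27.3 kcal/mol above the separated molecules, in free energy (low modes after Grimme, 1 atm) at ωB97M-V/def2-TZVP//B3LYP-D3(BJ)/def2-SVP in the gas phase. Seen as a shift, at B3LYP-D3(BJ)/def2-SVP in the gas phase, free energy (low modes after Grimme, 1 atm) in place of electronic energy raises the barrier, counted from the separated molecules, by 13.6 kcal/mol.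

The standard state is the last thing to vary. In the harmonic free energy, the change of standard state leads to a barrier of 24.8 kcal/mol above the separated molecules, in free energy (harmonic, 1 M) at ωB97M-V/def2-TZVP//B3LYP-D3(BJ)/def2-SVP in the gas phase. With low modes after Grimme, the same change leads to a barrier of 25.4 kcal/mol above the separated molecules, in free energy (low modes after Grimme, 1 M) at ωB97M-V/def2-TZVP//B3LYP-D3(BJ)/def2-SVP in the gas phase.

Where does the step lead? The path has a -40.6 kcal/mol reaction energy between the minima at the two ends of the path, in electronic energy at ωB97M-V/def2-TZVP//B3LYP-D3(BJ)/def2-SVP in the gas phase. The calculation also gives a -29.7 kcal/mol reaction energy between the minima at the two ends of the path, in electronic energy at B3LYP-D3(BJ)/def2-SVP in the gas phase.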